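What could the forecaster see? Only the drawn structures, the list of bonds that change, and the question. It had no energy and no distance. I put myself in the same seat and read the reaction: `[H]/N=[CH:3]/[CH2:9][NH:1][CH:8]=O>>[NH:1]=[CH2:9].[H]/N=[CH:3]/[CH:8]=O`.

I read the reactant `[H]/N=[CH:3]/[CH2:9][NH:1][CH:8]=O` atom by atom. C3 is the imine carbon. C9 is the methylene carbon beside it. N1 follows, and N1 carries the formyl carbon C8. Now the products. One is `[NH:1]=[CH2:9]`, made of C9 and N1. The other is `[H]/N=[CH:3]/[CH:8]=O`, where C8 is bonded to C3. So C9-C3 breaks. N1-C8 breaks. C8-C3 forms. C9-N1 rises to a double bond. The four reacting atoms C3, C9, N1 and C8 make a ring of four at the saddle point.

Now the forecaster's reasoning. The forecaster reasoned that a four-membered cyclic arrangement gives poor orbital overlap. It reasoned that no hydrogen transfer is there to make the exchange cheaper. The forecaster thought that N1 would give up amide delocalisation as N1-C8 loosens, which should add to the cost. The forecaster judged that the conjugation in the imine aldehyde product would give no strong pull. From all this it expected a high barrier of the kind it held typical of thermal four-centre fragmentations. For the geometry, the forecaster pictured both breaking bonds and the forming bond as similarly advanced. It expected N1-C8 to be stretched to a shorter distance than C9-C3, since to the forecaster carbon-nitrogen bonds are the shorter ones in the reactant. With the changes similarly advanced, the transition state should be central.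

I commit to that and turn to the geometry. The calculation gives C8-C3 at 1.85 Å and C9-C3 at 2.10 Å and N1-C8 at 1.63 Å at the transition state. Next I want a measure of how much of each bond is there. A word on terms: by bond order is meant the Wiberg bond order in the IAO basis, by charge the IAO charge, at B3LYP-D3(BJ)/def2-SVP on the data set's geometries. The calculation gives a C8-C3 bond order of 0.54 at the transition state, a C9-C3 bond order of 0.33 and an N1-C8 bond order of 0.68. The bond inside the departing fragment shows a C9-N1 bond order of 1.37. On how far each has come: C9-C3 has made 67% of its change in bond order, and N1-C8 has made 45% of its change in bond order. For the new bond, C8-C3 has made 54% of its change in bond order. So the bonds are less evenly advanced than the forecaster pictured, with C9-C3 ahead of N1-C8. Over the set, on average the three forming and breaking bonds stand at 55% of their change in bond order.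

Now I need energies. The convention: what follows is electronic energy at B3LYP-D3/TZVP in the gas phase wherever nothing else is named, with each barrier counted from the reactant as the data set optimised it on its own. The energies are the RGD1 data set's own, at B3LYP-D3/TZVP; the set assigned the saddle point to this reaction with a trained classifier and reports no path followed from it at a DFT level; bond orders and charges are ours, at B3LYP-D3(BJ)/def2-SVP on the data set's geometries. The calculation gives a 93.5 kcal/mol barrier in electronic energy at B3LYP-D3/TZVP in the gas phase (above the reactant as the data set optimised it on its own). Between the two sides it gives a reaction energy of 40.0 kcal/mol in electronic energy at B3LYP-D3/TZVP in the gas phase (between the molecules of the two sides, each as the data set optimised it on its own). For the way back it gives a reverse barrier of 53.5 kcal/mol in electronic energy at B3LYP-D3/TZVP in the gas phase (above the separate products, each as the data set optimised it on its own).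

Now the verdicts, item by item. On the height: the blind forecast of 62.0 kcal/mol for the barrier in electronic energy at B3LYP-D3/TZVP in the gas phase (above the reactant as the data set optimised it on its own) came out 31.5 kcal/mol too low. On the carbon-carbon bond that breaks: the blind forecast of 2.10 Å for C9-C3 at the transition state came out exactly right, which counts as a hit. On the bond from nitrogen to the formyl carbon: the forecast of 1.95 Å for N1-C8 came out 0.32 Å too long. On the look of the saddle point: the blind forecast that the transition state would be central holds: this is a central transition state.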